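Look at what sits around the reacting atoms. In the diene `F[C:8]([CH:4]=[CH2:5])=[CH2:7]`, a fluorine stands on C8, which is bonded to C7 and to C4, and C4 is bonded to C5. In the aldehyde `c1cc(C[CH:3]=[O:1])co1`, C3 carries O1, a hydrogen and a methylene group, and on that methylene hangs a 3-furyl ring.

What changes from member to member? The diene stays, and the group on that methylene varies. The fluoro member has `O=CCF`, the 2-furyl member has `O=CCc1ccco1`, and the pentafluorophenyl member has `O=CCc1c(F)c(F)c(F)c(F)c1F`. You can sort them into two pairs. The 3-furyl and 2-furyl members both carry a five-membered ring with one oxygen in it, and they differ in the ring carbon that meets the methylene. In the 2-furyl member that carbon is bonded to the ring oxygen, and in the 3-furyl member it is one atom removed. The fluoro and pentafluorophenyl members both carry fluorine: one directly on the methylene in the fluoro member, five on a six-membered ring in the pentafluorophenyl member.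

What happens to these atoms? Here is the step for the 3-furyl member: `F[C:8]([CH:4]=[CH2:5])=[CH2:7].c1cc(C[CH:3]=[O:1])co1>>F[C:8]1=[CH:4][CH2:5][C@@H:3](Cc2ccoc2)[O:1][CH2:7]1`. The same atoms react in all four. C5-C3 forms and C7-O1 forms. C3-O1 drops to a single bond, C8-C7 drops to a single bond, C5-C4 drops to a single bond, and C4-C8 rises to a double bond. The product ring holds six atoms, with O1 among them.

What would you expect from these drawings? The forecaster reasoned that the aldehyde was the electron-poor partner. It expected that anything pulling electron density from C3 and O1 would lower the barrier. The forecaster expected that the fluoro member would have the lowest barrier because its fluorine would be the strongest inductive pull and the nearest to the carbonyl. The pentafluorophenyl member should come second because its fluorines would act through a ring and a methylene. The forecaster judged that both furyl rings would be neutral or slightly donating and would lie above those two. It reasoned that the attachment carbon of the 2-furyl ring would pass more donation toward C3. The forecaster concluded that the 3-furyl member would lie below the 2-furyl member.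

How high is the climb? Here the level is ωB97M-V/def2-TZVP//B3LYP-D3(BJ)/def2-SVP in the gas phase, energies are told in electronic energy and a barrier is measured from the separated molecules, save where something else is named. Each member's transition state is the exo one; the endo paths are not compared here. The blind forecast that the barriers would rise in the order the fluoro member, the pentafluorophenyl member, the 3-furyl member and the 2-furyl member does not hold: in rising order of the barrier in electronic energy above the separated molecules at ωB97M-V/def2-TZVP//B3LYP-D3(BJ)/def2-SVP in the gas phase: the fluoro member, 27.5 kcal/mol; the 3-furyl member, 28.7 kcal/mol, and the 2-furyl member, 28.9 kcal/mol, about the same; the pentafluorophenyl member, 30.3 kcal/mol. Across the four, that makes a range of 2.8 kcal/mol between the lowest and the highest value of the barrier in electronic energy above the separated molecules at ωB97M-V/def2-TZVP//B3LYP-D3(BJ)/def2-SVP in the gas phase in the series. The method used for the geometries yields a range of 3.1 kcal/mol between the lowest and the highest value of the barrier in electronic energy above the separated molecules at B3LYP-D3(BJ)/def2-SVP in the gas phase in the series.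

Which other quantity moves from member to member? Start with the energy of the whole step. In rising order of the reaction energy in electronic energy between the separate, relaxed molecules of the two sides at ωB97M-V/def2-TZVP//B3LYP-D3(BJ)/def2-SVP in the gas phase: the fluoro member, -28.4 kcal/mol, and the 2-furyl member, -28.2 kcal/mol, about the same; the pentafluorophenyl member, -27.0 kcal/mol, and the 3-furyl member, -26.3 kcal/mol, about the same. Does the reaction energy go along with the barrier here? Among the four members, in every pair that differs in both, the lower barrier in electronic energy above the separated molecules at ωB97M-V/def2-TZVP//B3LYP-D3(BJ)/def2-SVP in the gas phase goes with the lower reaction energy between the separate, relaxed molecules of the two sides; in two further pairs the barrier differs though the reaction energy does not.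

Now turn to the saddle point itself. The transition state is central in all four members. For the bonds, the charges are IAO charges and the bond orders are of Wiberg's kind, in the IAO basis, at B3LYP-D3(BJ)/def2-SVP. How far has C5-C3 come? C5-C3 has covered 50% of the way to its product bond order at the transition state of the 3-furyl member, and C5-C3 has covered 47% of the way to its product bond order at the transition state of the fluoro member. For the remaining two members, C5-C3 has covered 47% of the way to its product bond order at the transition state of the 2-furyl member, and C5-C3 has covered 46% of the way to its product bond order at the transition state of the pentafluorophenyl member. And what about C7-O1, the other new bond? C7-O1 has covered 36% of the way to its product bond order at the transition state of the 3-furyl member, and C7-O1 has covered 35% of the way to its product bond order at the transition state of the fluoro member. In the remaining pair, C7-O1 has covered 37% of the way to its product bond order at the transition state of the 2-furyl member, and C7-O1 has covered 37% of the way to its product bond order at the transition state of the pentafluorophenyl member.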